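Start with what sits on the reacting atoms. The alkyne `[CH:1]#[C:8]CN(C)C(C)=O` has two distinct ends: C1 carries a hydrogen, and C8 carries a methylene group. That methylene is tied to an amide nitrogen, which also bears one methyl and one acetyl group. The other molecule, `[N-:6]=[N+:3]=[O:4]`, is nitrous oxide, a chain of three atoms with N3 in the middle bearing the formal plus charge. N6 stands at one end with the formal minus charge, and O4 stands at the other end. Neither end of the chain carries any group.

Both ends of the chain have to find a carbon, and there are two ways to pair them up. One route, named substituted carbon at oxygen, bonds O4 to C8 and N6 to C1: `[N-:6]=[N+:3]=[O:4].CC(=O)N(C)C[C:8]#[CH:1]>>CC(=O)N(C)C[c:8]1[o:4][n:3][n:6][cH:1]1`. The other route, named substituted carbon at nitrogen, swaps the partners and bonds O4 to C1 and N6 to C8: `[N-:6]=[N+:3]=[O:4].CC(=O)N(C)C[C:8]#[CH:1]>>CC(=O)N(C)C[c:8]1[n:6][n:3][o:4][cH:1]1`. Each product is a five-membered ring holding O4, N3, N6 and both alkyne carbons. Neither product keeps the triple bond between C8 and C1, and the amide side chain is drawn unchanged on both sides. The two products differ in where that side chain stands: beside the ring oxygen in one, beside a ring nitrogen in the other.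

From these structures alone the forecaster reasoned that the alkyne's filled pi orbital would donate into the empty orbital of the chain. It expected that empty orbital to have its large coefficient on N6. It thought that the alkyl-type group on C8 would push the filled orbital's coefficient toward C1, and that this would put N6 on C1 and O4 on C8. The forecaster reasoned as well that the side chain would get in the way less if C8 bonded to the small oxygen than if it bonded to N6. It pictured N6 as the end that would sit closest at the transition state. The forecaster expected that the substituted carbon at oxygen path would have the lower barrier.

Unless something else is named, an energy here is an electronic energy at ωB97M-V/def2-TZVP on geometries from B3LYP-D3(BJ)/def2-SVP in the gas phase and a barrier is counted from the separated molecules. On the two barriers, the blind forecast that the substituted carbon at oxygen path would have the lower barrier does not hold: the barrier in electronic energy above the separated molecules at ωB97M-V/def2-TZVP//B3LYP-D3(BJ)/def2-SVP in the gas phase on the substituted carbon at nitrogen path, 27.5 kcal/mol, and that on the substituted carbon at oxygen path, 27.3 kcal/mol, are about the same.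

What does each saddle point look like? The bond orders are of Wiberg's kind, in the IAO basis, at B3LYP-D3(BJ)/def2-SVP. Take the substituted carbon at oxygen path, where the reacting atoms form a ring of five atoms at the transition state. The optimised structure has lengths of 2.15 Å for O4-C8 and 2.01 Å for N6-C1 at the transition state of the substituted carbon at oxygen path. How much of each new bond is there at that point? O4-C8 has covered 22% of the way to its product bond order, and N6-C1 has covered 31% of the way to its product bond order.

Now swap the partners. The transition state of the substituted carbon at nitrogen path also has its reacting atoms in a ring of five atoms. Here the calculation finds lengths of 2.12 Å for O4-C1 and 2.03 Å for N6-C8 at the transition state of the substituted carbon at nitrogen path. And how much of each new bond is there on this path? O4-C1 has covered 25% of the way to its product bond order, and N6-C8 has covered 30% of the way to its product bond order. Looking across the pair, the transition state is early in both paths.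

With both saddle points described, the barriers can go side by side. The barrier in electronic energy above the separated molecules at ωB97M-V/def2-TZVP//B3LYP-D3(BJ)/def2-SVP in the gas phase of the substituted carbon at oxygen path and that of the substituted carbon at nitrogen path lie 0.2 kcal/mol apart, which counts as about the same. The substituted carbon at oxygen path and the substituted carbon at nitrogen path lie too close to name a winner.

What about the two ring products? The reaction energy in electronic energy between the separate, relaxed molecules of the two sides at ωB97M-V/def2-TZVP//B3LYP-D3(BJ)/def2-SVP in the gas phase on the substituted carbon at nitrogen path, -48.4 kcal/mol, and that on the substituted carbon at oxygen path, -47.9 kcal/mol, are about the same. For a second look at the two saddle points, the barrier in electronic energy above the separated molecules at B3LYP-D3(BJ)/def2-SVP in the gas phase on the substituted carbon at nitrogen path, 22.2 kcal/mol, and that on the substituted carbon at oxygen path, 21.8 kcal/mol, are about the same.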